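`FC(F)[CH2:6][OH:4].C1C[C:7](=[O:9])C1`

Let me read the drawing before anything else. C6 bears the hydroxyl oxygen O4, the hydrogen H6 and a difluoromethyl group. The hydrogen H4 sits on O4. The second partner is a four-membered ring with a carbonyl group. C7 is the carbonyl carbon, and O9 is its oxygen. Here is the reaction as drawn: `FC(F)[CH2:6][OH:4].C1C[C:7](=[O:9])C1>>FC(F)[CH:6]=[O:4].C1C[CH:7]([OH:9])C1`. The step drawn here, read from left to right, is an uncatalysed transfer of two hydrogens from an alcohol to a carbonyl group.

I count the bonds. Two bonds form: H6-C7 and H4-O9. Two bonds break: H6-C6 and O4-H4. C6-O4 rises to a double bond. C7-O9 drops to a single bond.

What would one expect from these structures? The forecaster reasoned that the two transfers would be coupled through one cyclic arrangement, so it expected one stage with a single saddle. The forecaster reasoned that the difluoromethyl group next to C6 would make H6 a poorer hydride. It reasoned that the ring would make the ketone an eager hydride acceptor. It judged that this gain would only partly offset the fluorine penalty. The forecaster thought a metal-free shift between two carbons should be intrinsically costly. From these costs it guessed a value for the barrier. The forecaster reasoned that H4 could finish its move only once O9 had gained basicity from the addition at C7. It expected H6-C6 to change before O4-H4. It reasoned that the reaction would be close to thermoneutral, so it expected a central transition state.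

Now I walk the path. What follows is electronic energy at B3LYP-D3(BJ)/def2-SVP in the gas phase, with each barrier counted from the complex of the two partners, wherever nothing else is named. By bond order is meant the Wiberg bond order in the IAO basis, by charge the IAO charge. I turn to H6 and H4 on the climb. The point at 2% of the stretch of the path in which the bonds change has an electronic energy at B3LYP-D3(BJ)/def2-SVP in the gas phase of 15.3 kcal/mol above the complex of the two partners, with 1.87 Å for H6-C7 (bond order 0.05), 1.58 Å for H4-O9 (0.12), 1.10 Å for H6-C6 (0.88), 0.98 Å for O4-H4 (0.74).

Where does the transition state lie? The transition state lies at 39% of the stretch of the path in which the bonds change.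

How high does that saddle stand? The calculation gives a barrier that comes to 43.6 kcal/mol in electronic energy above the complex of the two partners at ωB97M-V/def2-TZVP//B3LYP-D3(BJ)/def2-SVP in the gas phase. The path itself has a barrier that comes to 38.0 kcal/mol in electronic energy above the complex of the two partners at B3LYP-D3(BJ)/def2-SVP in the gas phase. The blind forecast of 38.0 kcal/mol for the barrier in electronic energy above the complex of the two partners at B3LYP-D3(BJ)/def2-SVP in the gas phase is exactly the calculated value and counts as a hit.

On the shape of the path: the blind forecast that the path would run in one stage holds: the path runs in one stage.

How far have the four bonds moved at the saddle? The blind forecast that the transition state would be central holds: at the transition state the four forming and breaking bonds stand, on average, at 53% of their change in bond order; under 40% counts as early and over 60% as late, so it is central; the per cent of the stretch measures something else, the place on the way.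

Do the bonds change together or one after the other? Along the path H4-O9 and H6-C7 change together. The blind forecast that H6-C6 would change before O4-H4 along the path stays open: the calculation does not settle it.

I go past the saddle now. I turn to H6 and H4 again, with C6 and O4 in view. The point at 96% of the stretch of the path in which the bonds change has an electronic energy at B3LYP-D3(BJ)/def2-SVP in the gas phase of 24.9 kcal/mol above the complex of the two partners, with 1.11 Å for H6-C7 (bond order 0.86), 0.97 Å for H4-O9 (0.80), 1.86 Å for H6-C6 (0.07), 1.82 Å for O4-H4 (0.07). The point at 96% of that stretch is not the path's end: its energy stands 4.8 kcal/mol above the minimum at the product end of the path. The step has a 20.1 kcal/mol reaction energy in electronic energy between the minima at the two ends of the path at B3LYP-D3(BJ)/def2-SVP in the gas phase.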